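Exam question: what barrier do several levels of theory give for the step `C[CH:9]=[N+:2]=[N-:4].COC(OC)[C:3]#[CH:6]>>COC(OC)[C:3]1=[CH:6][C@@H:9](C)[N:2]=[N:4]1`, and how far do the values differ from level to level?

Two bonds form, C9-C6 and N4-C3. C9 is the diazo carbon that bears the methyl group, and C6 is the alkyne carbon that bears a hydrogen. N4 is the end nitrogen, and C3 is the alkyne carbon that bears the group with two methoxy groups on one carbon. No bond breaks outright. C9-N2 drops to a single bond, and C6-C3 goes from a triple to a double bond. The product as drawn is neutral and holds a ring of five atoms: C3, C6, C9, N2 and N4. The step drawn here, read from left to right, is a 1,3-dipolar cycloaddition of a diazo compound to an alkyne.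

At the saddle point the reacting atoms form a ring of five atoms. This saddle point and the minima on both sides were optimised at B3LYP-D3(BJ)/def2-SVP, and every other level here is a single point on those geometries. The level is B3LYP-D3(BJ)/def2-SVP in the gas phase, the energies are given in electronic energy and a barrier is counted from the separated molecules, unless something else is named. Three questions are open. How high is the barrier at the geometry's own level? What does each other level give? How far does each value stand from the first one?

The calculation places the saddle point at a barrier of 9.4 kcal/mol at B3LYP-D3(BJ)/def2-SVP in the gas phase, in electronic energy, above the separated molecules. Two of the other levels share the basis set of the geometry's own level, and two use another one. Take the pair that shares it. One of these gives a barrier of 15.2 kcal/mol at B3LYP/def2-SVP//B3LYP-D3(BJ)/def2-SVP in the gas phase, in electronic energy, above the separated molecules. Its partner gives a barrier of 8.6 kcal/mol at PBE0-D3(BJ)/def2-SVP//B3LYP-D3(BJ)/def2-SVP in the gas phase, in electronic energy, above the separated molecules. In the remaining pair, one single point yields a barrier of 13.9 kcal/mol at M06-2X/def2-TZVP//B3LYP-D3(BJ)/def2-SVP in the gas phase, in electronic energy, above the separated molecules. The other yields a barrier of 14.6 kcal/mol at ωB97X-D/def2-TZVP//B3LYP-D3(BJ)/def2-SVP in the gas phase, in electronic energy, above the separated molecules.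

Now the reaction energies, from the two reactants to `COC(OC)C1=C[C@@H](C)N=N1`. The geometry's own level gives a -58.5 kcal/mol reaction energy at B3LYP-D3(BJ)/def2-SVP in the gas phase, in electronic energy, between the separate, relaxed molecules of the two sides. In the same order of levels, the next entry is a -53.0 kcal/mol reaction energy at B3LYP/def2-SVP//B3LYP-D3(BJ)/def2-SVP in the gas phase, in electronic energy, between the separate, relaxed molecules of the two sides. Then comes a -67.2 kcal/mol reaction energy at PBE0-D3(BJ)/def2-SVP//B3LYP-D3(BJ)/def2-SVP in the gas phase, in electronic energy, between the separate, relaxed molecules of the two sides. The remaining pair gives a -55.6 kcal/mol reaction energy at M06-2X/def2-TZVP//B3LYP-D3(BJ)/def2-SVP in the gas phase, in electronic energy, between the separate, relaxed molecules of the two sides. Its second member gives a -59.1 kcal/mol reaction energy at ωB97X-D/def2-TZVP//B3LYP-D3(BJ)/def2-SVP in the gas phase, in electronic energy, between the separate, relaxed molecules of the two sides.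

That leaves the third question, taken in the same order for the barrier. For the pair that shares the basis set, going from B3LYP-D3(BJ)/def2-SVP to B3LYP/def2-SVP//B3LYP-D3(BJ)/def2-SVP, in electronic energy in the gas phase, raises the barrier, counted from the separated molecules, by 5.8 kcal/mol. Next, going from B3LYP-D3(BJ)/def2-SVP to PBE0-D3(BJ)/def2-SVP//B3LYP-D3(BJ)/def2-SVP, in electronic energy in the gas phase, moves the barrier, counted from the separated molecules, by 0.8 kcal/mol: the two values count as about the same. In the remaining pair, going from B3LYP-D3(BJ)/def2-SVP to M06-2X/def2-TZVP//B3LYP-D3(BJ)/def2-SVP, in electronic energy in the gas phase, raises the barrier, counted from the separated molecules, by 4.5 kcal/mol. Finally, going from B3LYP-D3(BJ)/def2-SVP to ωB97X-D/def2-TZVP//B3LYP-D3(BJ)/def2-SVP, in electronic energy in the gas phase, raises the barrier, counted from the separated molecules, by 5.2 kcal/mol.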